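`CC(=O)c1ccc(/[CH:3]=[CH:6]/[CH2:1][S@:7](C)=[O:9])cc1>>CC(=O)c1ccc([C@@H:3]([CH:6]=[CH2:1])[O:9][S:7]C)cc1`

`C[S@:7](=[O:9])[CH2:1]/[CH:6]=[CH:3]/C1CC1>>C[S:7][O:9][C@@H:3](C1CC1)[CH:6]=[CH2:1]`

Read from left to right, both reactions drawn here are of one class: each is a [2,3]-sigmatropic rearrangement of an allylic sulfoxide or selenoxide (the Mislow-Evans type).

Both reactions share one reacting unit, an allylic sulfoxide. In the 4-acetylphenyl member and in the cyclopropyl member alike, the sulfur S7 carries a methyl group and the oxygen O9 and is bonded to the methylene carbon C1. C1 is joined to C6, and C6 is joined by a trans double bond to C3. In both reactions C3-O9 forms and C1-S7 breaks. S7-O9 drops to a single bond, C3-C6 drops to a single bond, and C6-C1 rises to a double bond. At the transition state the reacting atoms C1, C6, C3, O9 and S7 form a ring of five atoms. The one group that differs stands directly on C3, an atom at which a new bond forms. In the 4-acetylphenyl member, C3 carries a benzene ring with an acetyl group at the para position. In the cyclopropyl member, C3 carries a three-membered carbon ring. Each product is an allylic sulfenate ester. Its C3 is a stereocentre bearing one hydrogen, the varied group, O9 and the vinyl unit of C6 and the terminal methylene C1. S7 has three neighbours in the reactant and two in the product: the methyl carbon and O9.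

A gap is called only where it is larger than 1.0 kcal/mol; every barrier below is an electronic energy in the gas phase; either member's barrier starts from the reactant at its lowest located minimum; both levels use one set of geometries, optimised at B3LYP-D3(BJ)/def2-SVP.

For the 4-acetylphenyl member the barrier at B3LYP/def2-SVP is 14.4 kcal/mol, for the cyclopropyl member it is 13.8 kcal/mol: the two lie 0.6 kcal/mol apart, too close to call.

At B3LYP-D3(BJ)/def2-SVP the calculation gives 13.6 kcal/mol for the 4-acetylphenyl member and 12.5 kcal/mol for the cyclopropyl member; the cyclopropyl member's is the lower by 1.1 kcal/mol.

Between B3LYP/def2-SVP and B3LYP-D3(BJ)/def2-SVP the two barriers move by -0.8 kcal/mol (the 4-acetylphenyl member) and -1.3 kcal/mol (the cyclopropyl member); with its sign, as the cyclopropyl member's barrier less the 4-acetylphenyl member's, the gap reads -0.6 kcal/mol and then -1.1 kcal/mol: a move of 0.5 kcal/mol.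

Taking the counted pairs of the class together, 156 pairs of 125 reactions, barriers move by 0.9 kcal/mol in the median, gaps by 0.5 kcal/mol, each taken without its sign; in eight of ten pairs the gap moves by 1.6 kcal/mol at most; the order that is called at B3LYP/def2-SVP, in 88 pairs, stands at B3LYP-D3(BJ)/def2-SVP in 72, is turned round in none and is too close to call in 16; this pair is among those counted.

Where a further pair of the class comes in, the gap at B3LYP/def2-SVP carries over to B3LYP-D3(BJ)/def2-SVP as it is, within 1.6 kcal/mol in eight cases of ten; a barrier by itself moves by 0.9 kcal/mol in the median, more than a gap (0.5 kcal/mol) but less than twice as far; these numbers leave aside how near either level comes to the truth.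

Worked on this pair: a move of 0.5 kcal/mol, within the allowance of 1.6 kcal/mol; at B3LYP/def2-SVP the two are too close to call; at B3LYP-D3(BJ)/def2-SVP the cyclopropyl member has the lower barrier.

How often such an estimate holds was counted on some computed cases of the class; for further cases it may hold less often.

Outside that comparison, on the same geometries, the more reliable ωB97M-V/def2-TZVP gives barriers of 26.6 kcal/mol for the 4-acetylphenyl member and 26.0 kcal/mol for the cyclopropyl member.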